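`Brc1ccc([CH2:8][OH:5])cc1.C[N:3]=[CH2:4]>>Brc1ccc([CH:8]=[O:5])cc1.C[NH:3][CH3:4]`

`Fc1cc(F)cc([CH2:8][OH:5])c1.C[N:3]=[CH2:4]>>Fc1cc(F)cc([CH:8]=[O:5])c1.C[NH:3][CH3:4]`

Taken from left to right as drawn, each of the two reactions is an uncatalysed transfer of two hydrogens from an alcohol to an imine.

The single change between the two structures is the aryl group on C8: a 4-bromophenyl group in the 4-bromophenyl member, a 3,5-difluorophenyl group in the 3,5-difluorophenyl member. On the left-hand side of each reaction stand two molecules. One is the benzyl alcohol carrying that aryl group, with C8 bonded to H8 and to O5, and O5 bonded to H5. The other is the imine, in which N3 carries a methyl group and is double-bonded to the methylene carbon C4. On the right-hand side stand the aldehyde carrying the aryl group, and dimethylamine. The right-hand side has two bonds that the left-hand side has not: H8-C4 and H5-N3. Two bonds are gone: H8-C8 and O5-H5. C8-O5 rises to a double bond, and C4-N3 drops to a single bond. On both sides of each reaction the aryl group is bonded directly to C8, an atom whose bonds change. The halogens stand further off, on the ring: the bromine para to the ring carbon that bears C8, the two fluorines meta to that carbon.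

The four numbers rest on the structures optimised at B3LYP-D3(BJ)/def2-SVP; both reaction energies are defined alike: the difference between the separate, relaxed molecules of the two sides, with the left-hand side subtracted; the reaction energies compared are electronic ones, for the gas phase; which member has the lower, that is the more negative, reaction energy is said only for differences above 1.0 kcal/mol. At B3LYP/def2-SVP, -13.1 kcal/mol is computed as the reaction energy of the 4-bromophenyl member, -11.8 kcal/mol as that of the 3,5-difluorophenyl member; the 4-bromophenyl member's reaction energy is the lower of the two, by 1.3 kcal/mol. The reaction energies at B3LYP-D3(BJ)/def2-SVP are -12.9 kcal/mol (the 4-bromophenyl member) and -11.6 kcal/mol (the 3,5-difluorophenyl member): the 4-bromophenyl member is lower in reaction energy by 1.3 kcal/mol. Subtracting the 4-bromophenyl member's reaction energy from the 3,5-difluorophenyl member's gives the energy of a formal exchange: the 3,5-difluorophenyl member's reaction forwards, the 4-bromophenyl member's backwards. Between B3LYP/def2-SVP and B3LYP-D3(BJ)/def2-SVP the shifts in reaction energy are +0.2 kcal/mol for the 4-bromophenyl member, +0.2 kcal/mol for the 3,5-difluorophenyl member: the difference stays at +1.3 kcal/mol, the same to the tenth. For this class the count runs over 169 pairs, which draw on 157 reactions: 0.2 kcal/mol is the median size of a difference's change, 0.5 kcal/mol that of a reaction energy's shift; in eight pairs out of ten the change is 0.6 kcal/mol or less; 117 pairs can be ranked at B3LYP/def2-SVP, and at B3LYP-D3(BJ)/def2-SVP the ranking is unchanged in 109, reversed in none and lost, as too close, in 8; the pairs counted for the class include this pair. If a further pair from the class is to be judged, carry the difference at B3LYP/def2-SVP over unchanged; eight times out of ten the difference at B3LYP-D3(BJ)/def2-SVP lies within 0.6 kcal/mol of that; the ranking is kept in 109 of 117 ranked pairs; for a single reaction energy the median shift is 0.5 kcal/mol: at least twice a difference's 0.2 kcal/mol; what is measured is the change of level, not the error of either level. The rule holds exactly here: the difference is the same to the tenth at both settings; and the 4-bromophenyl member keeps the lower reaction energy from B3LYP/def2-SVP to B3LYP-D3(BJ)/def2-SVP.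

How often such an estimate holds was counted on some computed cases of the class; for further cases it may hold less often.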